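What does a 4-nitrophenyl group on the pyridine ring do to the shift of that ring from oxygen to nitrogen?

Let us begin with the drawing of the hydrogen member, `C/[N:7]=[CH:2]/[O:9][c:3]1ccccn1>>C[N:7]([CH:2]=[O:9])[c:3]1ccccn1`. On the left, C3 is the pyridine carbon next to the ring nitrogen, and it carries O9. O9 is bonded to C2, which has one hydrogen and a double bond to N7, and N7 bears a methyl group. On the right, C3-N7 forms and C3-O9 breaks. C2-N7 drops to a single bond and O9-C2 rises to a double bond, so the ring has moved from O9 to N7.

The other member is `C/[N:7]=[CH:2]/[O:9][c:3]1ccc(-c2ccc([N+](=O)[O-])cc2)cn1`. It carries a 4-nitrophenyl group on the ring carbon para to C3. That carbon neither gains nor loses a bond, and neither does any atom beside it: the change sits across the ring from C3.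

The forecaster reasoned that N7 would attack C3 and that negative charge would gather on the migrating ring. It reasoned that the para carbon would be one site of that charge and that the charge could spill through the second ring onto the nitro group. The forecaster expected the 4-nitrophenyl member to have the lower barrier. It thought the distance between the nitro group and C3 would weaken the effect, and it guessed a figure for the gap.

Now the energies: energies are given in electronic energy at ωB97M-V/def2-TZVP//B3LYP-D3(BJ)/def2-SVP in the gas phase and a barrier is counted from the reactant at its lowest located minimum, unless something else is named. The blind forecast that the 4-nitrophenyl member would have the lower barrier holds: the barrier in electronic energy above the reactant at its lowest located minimum at ωB97M-V/def2-TZVP//B3LYP-D3(BJ)/def2-SVP in the gas phase for the hydrogen member, 39.7 kcal/mol, is higher than that for the 4-nitrophenyl member, 38.3 kcal/mol. As to the size of the gap, the blind forecast of 1.5 kcal/mol for the gap by which the 4-nitrophenyl member would lie below the other, both barriers taken in electronic energy above the reactant at its lowest located minimum at ωB97M-V/def2-TZVP//B3LYP-D3(BJ)/def2-SVP in the gas phase, came out 0.1 kcal/mol too large, which counts as a hit. From one member to the other, the barrier in electronic energy above the reactant at its lowest located minimum at ωB97M-V/def2-TZVP//B3LYP-D3(BJ)/def2-SVP in the gas phase of the 4-nitrophenyl member lies 1.4 kcal/mol below that of the hydrogen member.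

Next, look inside each transition state. Bond orders are Wiberg bond orders in the IAO basis and charges are IAO charges, at B3LYP-D3(BJ)/def2-SVP. On the place of each saddle point along the path, the transition state is central in both members. Two bonds at C3 come next, C3-O9 and C3-N7. The two members are about the same in the mean share of their change in bond order that the two forming and breaking bonds have made, the charge on C3 and the charge on O9, all at the transition state. Within one member, C3-O9 and C3-N7 are about equally far along at the transition state of the hydrogen member.

How evenly do the two bonds change in each member? The synchronicity at the transition state of the hydrogen member, 1.00, is larger than that at the transition state of the 4-nitrophenyl member, 0.93.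

And what sits on N7, the atom that receives the ring? The hydrogen member has N7 with a charge of -0.23 e at the transition state of the hydrogen member, and the 4-nitrophenyl member has N7 with a charge of -0.21 e at the transition state of the 4-nitrophenyl member.

Where does the step end? The reaction energy in electronic energy between the reactant and the product, each at its lowest located minimum at ωB97M-V/def2-TZVP//B3LYP-D3(BJ)/def2-SVP in the gas phase for the hydrogen member, -22.1 kcal/mol, and that for the 4-nitrophenyl member, -21.6 kcal/mol, are about the same.

A final comparison of the two barriers closes the answer: the barrier in electronic energy above the reactant at its lowest located minimum at B3LYP-D3(BJ)/def2-SVP in the gas phase for the hydrogen member, 40.0 kcal/mol, is higher than that for the 4-nitrophenyl member, 38.4 kcal/mol.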